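The ring of atoms in which the bonds change can be read from the fluoro member as drawn, `C[C:6](=[CH2:8])[C:7](F)=[CH2:5].FC(F)C[CH:1]=[O:2]>>C[C:6]1=[C:7](F)[CH2:5][C@H:1](CC(F)F)[O:2][CH2:8]1`. Six atoms close it at the transition state: C5, C7, C6 and C8 of the diene, then C1 and O2 of the aldehyde. The labels stay the same across the members: C5 and C8 are the two methylene ends of the diene, C6 and C7 are its inner carbons, and C1 and O2 are the carbon and oxygen of the carbonyl group. Two bonds form, C5-C1 and C8-O2. C7-C6 rises to a double bond, while C5-C7, C6-C8 and C1-O2 drop to a single bond.

What differs from member to member? The aldehyde `[O:2]=[CH:1]CC(F)F` is the same throughout, with a chain ending in two fluorines on C1, and C6 carries a methyl group in every diene. The group on C7 is what varies: fluoro in `[CH2:8]=[C:6](C)[C:7](=[CH2:5])F`, chloro in `[CH2:8]=[C:6](C)[C:7](=[CH2:5])Cl`, methoxy in `[CH2:8]=[C:6](C)[C:7](=[CH2:5])OC` and ethyl in `[CH2:8]=[C:6](C)[C:7](=[CH2:5])CC`. This group sits on the ring of reacting atoms, on the carbon bonded directly to C5 and C6 and two bonds away from C8. In every product it stays on C7, at one end of the new double bond. By the atom that joins the group to C7, the members fall into three sets: a halogen in the fluoro and chloro members, oxygen in the methoxy member, carbon in the ethyl member.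

How high is the barrier for each of these groups? Here the level is ωB97M-V/def2-TZVP//B3LYP-D3(BJ)/def2-SVP in the gas phase, energies are told in electronic energy and a barrier is measured from the separated molecules, save where something else is named. For the two halogens, the barrier in electronic energy above the separated molecules at ωB97M-V/def2-TZVP//B3LYP-D3(BJ)/def2-SVP in the gas phase for the fluoro member, 23.6 kcal/mol, and that for the chloro member, 22.6 kcal/mol, are about the same. Turning to the groups joined through oxygen and carbon, the barrier in electronic energy above the separated molecules at ωB97M-V/def2-TZVP//B3LYP-D3(BJ)/def2-SVP in the gas phase for the ethyl member, 24.0 kcal/mol, is higher than that for the methoxy member, 20.6 kcal/mol. The four values span a range of 3.4 kcal/mol between the lowest and the highest value of the barrier in electronic energy above the separated molecules at ωB97M-V/def2-TZVP//B3LYP-D3(BJ)/def2-SVP in the gas phase in the series.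

Which other quantity changes from member to member along with these barriers? Take the energy of the whole step first, from the separate reactants to the ring. In rising order of the reaction energy in electronic energy between the separate, relaxed molecules of the two sides at ωB97M-V/def2-TZVP//B3LYP-D3(BJ)/def2-SVP in the gas phase: the chloro member, -32.9 kcal/mol; the ethyl member, -31.5 kcal/mol, and the fluoro member, -30.7 kcal/mol, about the same; the methoxy member, -27.6 kcal/mol.

Now the geometry at the saddle point. The two new bonds are of different kinds, one joining two carbons and one joining carbon to oxygen, and each needs its own question. How long is the bond between C5 and C1? In rising order of the length of C5-C1 at the transition state: the methoxy member, 1.90 Å; the ethyl member, 1.98 Å; the chloro member, 2.02 Å, and the fluoro member, 2.02 Å, about the same. And the bond between C8 and O2? The calculation has C8-O2 measuring 2.05 Å at the transition state of the fluoro member, and C8-O2 measuring 2.10 Å at the transition state of the chloro member. The other two members show C8-O2 measuring 2.13 Å at the transition state of the ethyl member, and C8-O2 measuring 2.23 Å at the transition state of the methoxy member.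

Lengths of different bonds are hard to set against each other, so the question turns to how far each bond has come. By bond order is meant the Wiberg bond order in the IAO basis, at B3LYP-D3(BJ)/def2-SVP. On the carbon side of the ring, C5-C1 stands at 56% of its change in bond order at the transition state of the methoxy member, and C5-C1 stands at 52% of its change in bond order at the transition state of the ethyl member. For the halogens, C5-C1 stands at 48% of its change in bond order at the transition state of the chloro member, and C5-C1 stands at 49% of its change in bond order at the transition state of the fluoro member. The oxygen side of the ring comes next: in rising order of the share of its change in bond order that C8-O2 has made at the transition state: the methoxy member, 25%; the ethyl member, 31%, and the chloro member, 32%, and the fluoro member, 35%, about the same.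

Which of the two new bonds has come further within a single member? At the transition state of the methoxy member, C5-C1 is further along than C8-O2, and C5-C1 is further along than C8-O2 at the transition state of the chloro member. In the calculation, too, at the transition state of the ethyl member, C8-O2 is less advanced than C5-C1.

Where on the path, then, does each saddle point stand? For the chloro diene, the transition state of the chloro member is early. For the group joined through oxygen, the transition state of the methoxy member is central. The remaining two members complete the answer: the transition state of the fluoro member is central, and the transition state of the ethyl member is central.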